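Five bonds are at stake in `N#Cc1ccc([C:3]#[N+:6][N-:5][CH:7]=[CH2:2])cc1>>N#Cc1ccc([C:3]2=[N:6][N:5]=[CH:7][CH2:2]2)cc1`: C3-C2, N5-C7, C3-N6, C7-C2 and N5-N6. As drawn, from left to right, this step is a 1,5-electrocyclisation of an N-vinyl nitrile imine. The reactant is a neutral open chain of five heavy atoms, running C3, N6, N5, C7, C2, attached through C3 to a benzene ring. That ring carries a cyano group para to C3, and this group stands apart from the labelled atoms and is drawn unchanged on both sides. C3 bears no hydrogen and is tied to N6 by a triple bond. N6 carries the formal positive charge and N5 the formal negative charge, and N5-N6 is drawn as a single bond. N5 is bonded to C7, which bears one hydrogen, and C7 is joined by a double bond to C2, a methylene end with two hydrogens. The chain ends C3 and C2 are the atoms that meet: C3-C2 forms, and it is the one bond in the step that is new as drawn. No bond breaks outright. C7-C2 drops to a single bond and N5-C7 rises to a double bond, while C3-N6 goes from the triple bond of the reactant to a double bond. N5-N6 is drawn single in the product as well. The product is a five-membered ring of three carbons and two nitrogens with no formal charges left. In it C3 bears the aryl group and its double bond to N6, C2 has become a ring methylene holding both its hydrogens, and C7 keeps its one hydrogen and its double bond to N5. Counted from the reactant at its lowest located minimum: electronic energies, gas phase, geometries from B3LYP-D3(BJ)/def2-SVP throughout. -1.9 kcal/mol: by so much this step's barrier moves from B3LYP/def2-SVP, 20.3 kcal/mol, to B3LYP-D3(BJ)/def2-SVP, 18.4 kcal/mol. That move has a median of -1.5 kcal/mol in its class (100 steps computed alike) and runs from -2.0 kcal/mol to -0.7 kcal/mol in eight of ten: this step lies inside that span. A next step of this class computed alike: its barrier at B3LYP/def2-SVP plus the class's median, give or take 0.8 kcal/mol, is what to expect at B3LYP-D3(BJ)/def2-SVP: it held in eight of ten or more of these steps. For this step too the sum came within the allowance: 18.8 kcal/mol, 0.4 kcal/mol from its barrier at B3LYP-D3(BJ)/def2-SVP; with nothing added the two barriers lie 1.9 kcal/mol apart; this step is itself among the 100 steps counted.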